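What could the forecaster see, and what was hidden? It saw the two drawn structures, the list of bonds that change, and the method and medium that were to be used. It saw no number of the calculation.

What do the structures show? The reactant is `C=[C:9]=[N:4][C:6](C)(C)[OH:5]` and the product is `C=[C:9]([N:4]=[C:6](C)C)[OH:5]`. In the reactant the hydroxyl oxygen O5 is bonded to C6, which also bears two methyl groups and the nitrogen N4. N4 is doubly bonded to C9, and C9 is doubly bonded to a terminal methylene carbon. In the product O5 is bonded to C9. Between the two pictures C6-O5 breaks and C9-O5 forms. C6-N4 rises to a double bond, and C9-N4 drops to a single bond. The four reacting atoms C6, N4, C9 and O5 make up a ring of four atoms at the transition state.

How did the forecaster reason toward a barrier? The forecaster reasoned that a four-membered ring with the oxygen bridging both carbons would give poor overlap between the breaking and the forming bond, which should cost energy. It thought that two features would soften this cost. The forecaster argued that positive charge building on C6 should be stabilised by the two methyl groups and by the lone pair of N4. It reasoned that C9 would take up the incoming oxygen readily even at long distance. The forecaster concluded that the barrier should lie below what an unactivated four-centre shift of an oxygen would need.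

How did it reason toward the geometry? The forecaster expected the product to be the more stable side, so that the saddle point would be pulled slightly toward the reactant. The forecaster pictured the oxygen roughly in the middle between the two carbons, and it expected the breaking bond at C6 to be somewhat shorter than the forming bond at C9. Its final word on the position was that the transition state would be central.

What does the saddle point look like? The calculation gives C6-O5 at 1.75 Å and C9-O5 at 1.66 Å at the transition state. The forecaster's guess that the breaking bond would be shorter than the forming bond does not hold. On what the next quantities mean: the bond orders are of Wiberg's kind, in the IAO basis and the charges are IAO charges, at B3LYP-D3(BJ)/def2-SVP on the data set's geometries. The calculation finds a C6-O5 bond order of 0.57 at the transition state and a C9-O5 bond order of 0.63. The two bonds to nitrogen show a C6-N4 bond order of 1.14 and a C9-N4 bond order of 1.47. On how far each of the two bonds to oxygen has changed: C6-O5 has made 42% of its change in bond order, and C9-O5 has made 59% of its change in bond order. The charges come out as 0.38 e on C6, 0.31 e on C9 and -0.46 e on O5.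

How high does the saddle point stand? On the convention for the energies: barriers are counted from the reactant as the data set optimised it on its own; unless something else is named they are given in electronic energy, in the gas phase, at B3LYP-D3/TZVP. The RGD1 data set reports no path followed from this saddle point at a DFT level; it assigned the saddle point to this reaction with a trained classifier; the energies, at B3LYP-D3/TZVP, are the set's own, and the bond orders and charges are ours, at B3LYP-D3(BJ)/def2-SVP on the set's geometries. The data set lists this step in the opposite direction: the side told here as the reactant is the one that it lists as the product, and the barrier told here is counted from the data set's own energies of the saddle point and of that side. The calculation gives a barrier of 49.0 kcal/mol in electronic energy at B3LYP-D3/TZVP in the gas phase (above the reactant as the data set optimised it on its own). For the two sides it gives a reaction energy in electronic energy at B3LYP-D3/TZVP in the gas phase (between the molecules of the two sides, each as the data set optimised it on its own) that comes to -9.1 kcal/mol. The way back has a reverse barrier of 58.1 kcal/mol in electronic energy at B3LYP-D3/TZVP in the gas phase (above the product as the data set optimised it on its own).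

What became of each item? On the barrier: the blind forecast of 30.0 kcal/mol for the barrier in electronic energy at B3LYP-D3/TZVP in the gas phase (above the reactant as the data set optimised it on its own) lies 19.0 kcal/mol under the calculated value. On the breaking bond: the blind forecast of 1.90 Å for C6-O5 at the transition state is 0.15 Å longer than the calculated value and counts as a hit. On the forming bond: the forecast of 2.02 Å for C9-O5 is 0.36 Å longer than the calculated value. On the position of the saddle point: the blind forecast that the transition state would be central holds: this is a central transition state.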